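Let us begin with the ring of six atoms in which the bonds change, and write the step on the board so that we can walk round it: `CO[c:9]1[cH:7][cH:4]o[cH:3]1.C1COC(C[CH:8]=[O:5])O1>>CO[C:9]1=[CH:7][C@@H:4]2O[C@H:3]1[C@@H:8](CC1OCCO1)[O:5]2`. The step drawn here, read from left to right, is a hetero-Diels-Alder reaction of a diene with a heterodienophile.

On the left we have a five-membered ring with one oxygen, bonded to C3 and to C4, and a methoxy group on C9. Beside it stands an aldehyde, C8 and O5, whose carbon reaches through a methylene to a five-membered ring with two oxygens. Now we go round the six atoms: C3, C9, C7, C4, O5, C8, and back to C3. Two bonds form, C3-C8 and C4-O5. C9-C7 rises to a double bond. C3-C9 drops to a single bond, C7-C4 drops to a single bond, and C8-O5 drops to a single bond. The ring oxygen stays on C3 and C4, so the product on the right is bridged. The transition state we are looking at is exo.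

Two questions stand on the board. How high is this saddle point, given that one structure can carry several numbers called the barrier? And where does the path end, measured against where it starts?

We need a convention for the first of these: unless the sentence names something else, read every energy as electronic energy at ωB97M-V/def2-TZVP on geometries from B3LYP-D3(BJ)/def2-SVP in the gas phase and every barrier as measured from the separated molecules. Our starting point is the bare electronic energy, and here the saddle point has a barrier of 19.1 kcal/mol above the separated molecules, in electronic energy at ωB97M-V/def2-TZVP//B3LYP-D3(BJ)/def2-SVP in the gas phase.

Now we climb through the kinds of energy one at a time. Bringing in the zero-point energy of the vibrations, we arrive at a barrier of 21.2 kcal/mol above the separated molecules, in electronic energy with zero-point energy at ωB97M-V/def2-TZVP//B3LYP-D3(BJ)/def2-SVP in the gas phase. Enthalpy is the next stop, and there we write down a barrier of 20.3 kcal/mol above the separated molecules, in enthalpy at ωB97M-V/def2-TZVP//B3LYP-D3(BJ)/def2-SVP in the gas phase. Free energy comes next, with each vibration treated as harmonic, and the board shows a barrier of 35.3 kcal/mol above the separated molecules, in free energy (harmonic, 1 atm) at ωB97M-V/def2-TZVP//B3LYP-D3(BJ)/def2-SVP in the gas phase.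

What about the soft vibrations? The treatment of low modes after Grimme places the entropy of each vibration between that of a harmonic oscillator and that of a free rotor, the softer the vibration the closer to the rotor, while zero-point energy and enthalpy stay harmonic. With this treatment, the same saddle point stands at a barrier of 35.7 kcal/mol above the separated molecules, in free energy (low modes after Grimme, 1 atm) at ωB97M-V/def2-TZVP//B3LYP-D3(BJ)/def2-SVP in the gas phase.

One choice remains on our list, the standard state. Changing it, the harmonic free energy comes out as a barrier of 33.4 kcal/mol above the separated molecules, in free energy (harmonic, 1 M) at ωB97M-V/def2-TZVP//B3LYP-D3(BJ)/def2-SVP in the gas phase. With the low modes after Grimme and this same standard state, we write a barrier of 33.8 kcal/mol above the separated molecules, in free energy (low modes after Grimme, 1 M) at ωB97M-V/def2-TZVP//B3LYP-D3(BJ)/def2-SVP in the gas phase.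

That leaves the second question, the far end of the path, where the bridged product stands.

We find a reaction energy that comes to 1.6 kcal/mol between the minima at the two ends of the path, in electronic energy at ωB97M-V/def2-TZVP//B3LYP-D3(BJ)/def2-SVP in the gas phase.

We also note a reaction energy that comes to 7.4 kcal/mol between the minima at the two ends of the path, in electronic energy at B3LYP-D3(BJ)/def2-SVP in the gas phase.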